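Two molecules meet, and there are two ways to join them. One is `CC/[CH:3]=[N+:6](/C)[CH2-:8]`: C3 carries the ethyl group and is double-bonded to N6, N6 carries a methyl group and a formal positive charge, and C8 is a methylene end with a formal negative charge. The other is `CCO[C:9]#[CH:5]`: C9 carries the ethoxy group, C5 carries a hydrogen, and a triple bond joins these two carbons. C3 and C9 are the substituted carbons; C8 and C5 are the unsubstituted ones. The whole fork lies in which end meets which carbon.

On the substituted carbon at substituted carbon path, `CC/[CH:3]=[N+:6](/C)[CH2-:8].CCO[C:9]#[CH:5]>>CCO[C:9]1=[CH:5][CH2:8][N:6](C)[C@@H:3]1CC`, the new bonds are C3-C9 and C8-C5. On the substituted carbon at unsubstituted carbon path, `CC/[CH:3]=[N+:6](/C)[CH2-:8].CCO[C:9]#[CH:5]>>CCO[C:9]1=[CH:5][C@H:3](CC)[N:6](C)[CH2:8]1`, they are C3-C5 and C8-C9. The products are `CCO[C:9]1=[CH:5][CH2:8][N:6](C)[C@@H:3]1CC` and `CCO[C:9]1=[CH:5][C@H:3](CC)[N:6](C)[CH2:8]1`, and each has a five-membered ring containing N6. On both paths C3-N6 drops to a single bond and C5-C9 drops to a double bond. The two products differ in where the ethyl and ethoxy groups stand relative to each other on that ring.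

What has to be known before anything can be said about these rivals? How long are the forming bonds at each saddle point? What barrier does each path have? Can the calculation separate the two? And if it cannot, does anything in the saddle points tell them apart?

Geometry comes first, and it needs no energy at all. One convention has to be fixed for the later talk of bond change: bond orders are Wiberg bond orders in the IAO basis, at B3LYP-D3(BJ)/def2-SVP. Optimising the saddle point of each path settles the distances. For one, C3-C9 at the transition state of the substituted carbon at substituted carbon path, 2.40 Å, is shorter than C8-C5, 2.75 Å. For the other, C8-C9 at the transition state of the substituted carbon at unsubstituted carbon path, 2.44 Å, is shorter than C3-C5, 2.74 Å.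

Now the energies, whose terms need stating: here the level is ωB97M-V/def2-TZVP//B3LYP-D3(BJ)/def2-SVP in the gas phase, energies are told in electronic energy and a barrier is measured from the separated molecules, save where something else is named. With those terms in place, the calculation finds that the barrier in electronic energy above the separated molecules at ωB97M-V/def2-TZVP//B3LYP-D3(BJ)/def2-SVP in the gas phase on the substituted carbon at substituted carbon path, 1.3 kcal/mol, and that on the substituted carbon at unsubstituted carbon path, 1.5 kcal/mol, are about the same. Is the gap between them one to build on? Taken on its own, the barrier in electronic energy above the separated molecules at ωB97M-V/def2-TZVP//B3LYP-D3(BJ)/def2-SVP in the gas phase of the substituted carbon at unsubstituted carbon path and that of the substituted carbon at substituted carbon path lie 0.2 kcal/mol apart, which counts as about the same. The verdict is then short: the substituted carbon at substituted carbon path and the substituted carbon at unsubstituted carbon path lie too close to name a winner.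

That leaves the saddle points themselves, one question at a time. Do unequal distances mean that one new bond has come further than its partner? In the calculation, at the transition state of the substituted carbon at substituted carbon path, C3-C9 and C8-C5 are about equally far along. The same question goes to the rival, and there at the transition state of the substituted carbon at unsubstituted carbon path, C8-C9 and C3-C5 are about equally far along. Where on the way to the ring do these saddle points stand? The transition state is early in both paths. Set side by side, the two paths are about the same in the mean share of their change in bond order that the two forming bonds have made and the synchronicity, all at the transition state.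

The product side of each path needs its own check: The reaction energy in electronic energy between the separate, relaxed molecules of the two sides at ωB97M-V/def2-TZVP//B3LYP-D3(BJ)/def2-SVP in the gas phase on the substituted carbon at substituted carbon path, -97.2 kcal/mol, and that on the substituted carbon at unsubstituted carbon path, -96.5 kcal/mol, are about the same. A sceptic also asks what the barriers look like at the level used for the geometries. There, the barrier in electronic energy above the separated molecules at B3LYP-D3(BJ)/def2-SVP in the gas phase on the substituted carbon at substituted carbon path, -1.2 kcal/mol, and that on the substituted carbon at unsubstituted carbon path, -0.9 kcal/mol, are about the same.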